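`[N-:5]=[N+:4]=[O:2].CCOC(=O)[CH:9]=[C:3](C)C`

The one position that varies is C9, and I try four groups on it: ethoxycarbonyl, isopropoxy, tert-butyl, isobutyl. Everything else stays put. I write one member out in full: `[N-:5]=[N+:4]=[O:2].CCOC(=O)[CH:9]=[C:3](C)C>>CCOC(=O)[C@H:9]1[N:5]=[N:4][O:2][C:3]1(C)C`. The reactant `[N-]=[N+]=O` is common to all four. The other reactant carries the varied group, and I set the four side by side: `CCOC(=O)C=C(C)C`, `CC(C)=COC(C)C`, `CC(C)=CC(C)(C)C`, `CC(C)=CCC(C)C`.

What has to happen? Two bonds form: O2-C3 and N5-C9. I follow the atoms. O2 goes to C3, the carbon with the two methyl groups. N5 goes to C9, the carbon with the varied group. C3-C9 drops to a single bond. O2-N4 drops to a single bond. O2, N4, N5, C9 and C3 make a ring of five atoms at the transition state, in all four members. In the drawn product, N4 and N5 stay joined by a double bond inside the ring.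

Now the difference, read from the drawings. The varied group sits directly on C9, one of the two carbons of the reacting double bond. C3 carries its two methyl groups in every member. Which atom touches C9? In the isopropoxy member it is an oxygen. In the other three it is a carbon. That carbon differs too: a carbonyl carbon in the ethoxycarbonyl member, a quaternary carbon in the tert-butyl member, a methylene carbon in the isobutyl member. I have my groups: one bound through oxygen, three bound through carbon.

How high is each barrier? What else shifts along with it? I fix the convention here: read every energy as electronic energy at ωB97M-V/def2-TZVP on geometries from B3LYP-D3(BJ)/def2-SVP in the gas phase unless the sentence names something else, and every barrier as measured from the separated molecules.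

I start with the ethoxycarbonyl and isopropoxy members. The barrier in electronic energy above the separated molecules at ωB97M-V/def2-TZVP//B3LYP-D3(BJ)/def2-SVP in the gas phase for the ethoxycarbonyl member, 28.4 kcal/mol, and that for the isopropoxy member, 29.3 kcal/mol, are about the same. Then I pair the isopropoxy member with the tert-butyl member. The barrier in electronic energy above the separated molecules at ωB97M-V/def2-TZVP//B3LYP-D3(BJ)/def2-SVP in the gas phase for the isopropoxy member, 29.3 kcal/mol, is higher than that for the tert-butyl member, 27.8 kcal/mol. The remaining pair: the barrier in electronic energy above the separated molecules at ωB97M-V/def2-TZVP//B3LYP-D3(BJ)/def2-SVP in the gas phase for the tert-butyl member, 27.8 kcal/mol, and that for the isobutyl member, 27.8 kcal/mol, are about the same. Across all four I note a range of 1.5 kcal/mol between the lowest and the highest value of the barrier in electronic energy above the separated molecules at ωB97M-V/def2-TZVP//B3LYP-D3(BJ)/def2-SVP in the gas phase in the series.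

One quantity at a time now. What does the reaction energy do? In rising order of the reaction energy in electronic energy between the separate, relaxed molecules of the two sides at ωB97M-V/def2-TZVP//B3LYP-D3(BJ)/def2-SVP in the gas phase: the tert-butyl member, -16.0 kcal/mol; the isobutyl member, -14.7 kcal/mol, and the isopropoxy member, -13.8 kcal/mol, about the same; the ethoxycarbonyl member, -9.2 kcal/mol.

Next, the transition state itself. How far have the forming bonds come? Bond orders are Wiberg bond orders in the IAO basis, at B3LYP-D3(BJ)/def2-SVP. On average the two forming bonds stand at 41% of their change in bond order at the transition state of the ethoxycarbonyl member, and the transition state of the ethoxycarbonyl member is central. The other three come next: on average the two forming bonds stand at 38% of their change in bond order at the transition state of the isopropoxy member; on average the two forming bonds stand at 38% of their change in bond order at the transition state of the tert-butyl member; on average the two forming bonds stand at 38% of their change in bond order at the transition state of the isobutyl member. I read their positions on the path as well: the transition state of the isopropoxy member is early, the transition state of the tert-butyl member is early, and the transition state of the isobutyl member is early.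

What are the distances? I find 2.04 Å for O2-C3 and 2.03 Å for N5-C9 at the transition state of the ethoxycarbonyl member, then 2.11 Å for O2-C3 and 2.06 Å for N5-C9 at the transition state of the isopropoxy member. Beside these I put 2.14 Å for O2-C3 and 2.04 Å for N5-C9 at the transition state of the tert-butyl member, then 2.15 Å for O2-C3 and 2.02 Å for N5-C9 at the transition state of the isobutyl member.

How evenly do the two forming bonds move? I start with a synchronicity of 0.93 at the transition state of the ethoxycarbonyl member and a synchronicity of 0.88 at the transition state of the isopropoxy member. Beside them stand a synchronicity of 0.84 at the transition state of the tert-butyl member and a synchronicity of 0.83 at the transition state of the isobutyl member.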